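Bonds to make in `N#CC[C:6](CC#N)=[S+:1][O-:9].C[C:8]#[C:5]c1ncco1>>C[C:8]1=[C:5](c2ncco2)[O:9][S:1][C:6]1(CC#N)CC#N`: C6-C8 and O9-C5. No bond breaks outright. C6-S1 drops to a single bond and C8-C5 drops from triple to double, all as drawn. S1 and O9 are joined by a single line on both sides of the arrow, so for that pair the drawing alone tells me nothing new.

As drawn, from left to right, this step is a 1,3-dipolar cycloaddition of a sulfine (a thiocarbonyl oxide) to an alkyne.

Inventory, partner by partner. In `N#CC[C:6](CC#N)=[S+:1][O-:9]` the central carbon C6 carries two arms, each a methylene group ending in a cyano group. C6 is double-bonded to S1 and S1 is single-bonded to O9, with a formal plus on S1 and a formal minus on O9. Those three atoms are the unit that reacts, and its ends are C6 and O9. In `C[C:8]#[C:5]c1ncco1` the triple bond sits between C8 and C5. C8 carries a methyl group. C5 carries an oxazole ring, attached through the ring carbon between nitrogen and oxygen.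

Now the other side of the arrow. `C[C:8]1=[C:5](c2ncco2)[O:9][S:1][C:6]1(CC#N)CC#N` has a new five-membered ring, and going round it the atoms run C6, S1, O9, C5, C8. C6 has four single bonds now: to S1, to C8 and to its two arms. C5 holds O9 and the oxazole ring, C8 holds C6 and the methyl group, and the double bond between C5 and C8 lies in the ring. The formal charges on S1 and O9 are gone. The oxazole ring and both cyano groups are drawn the same on both sides. Note the pairing: the methyl-bearing carbon goes to C6, the oxazole-bearing carbon goes to O9.

Open for me: how high is the barrier? Where along the path does the transition state lie? And do C6-C8 and O9-C5 change together, or one after the other?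

Conventions, once, for my later self. What follows is electronic energy at B3LYP-D3(BJ)/def2-SVP in the gas phase wherever nothing else is named, with each barrier counted from the complex of the two partners. Also, by bond order is meant the Wiberg bond order in the IAO basis.

Where is the top of the climb? The transition state comes at 32% of the stretch of the path in which the bonds change, and judged by how far the bond changes have come, the transition state is early.

How high is it? The climb comes out as a 26.2 kcal/mol barrier in electronic energy above the complex of the two partners at B3LYP-D3(BJ)/def2-SVP in the gas phase, standing beside a 33.3 kcal/mol barrier in electronic energy above the complex of the two partners at ωB97M-V/def2-TZVP//B3LYP-D3(BJ)/def2-SVP in the gas phase.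

Beyond the saddle point, the thing to look at is the pair of new contacts, C6-C8 and O9-C5. 49% into the stretch of the path in which the bonds change, the electronic energy at B3LYP-D3(BJ)/def2-SVP in the gas phase stands at 20.3 kcal/mol above the complex of the two partners; C6-C8 is 1.79 Å long (bond order 0.75), O9-C5 is 2.28 Å long (0.35).

Does one of the pair change ahead of the other? Along the path C6-C8 changes before O9-C5. To pin that down: C6-C8 is half changed at 35% of the stretch of the path in which the bonds change, and O9-C5 is half changed at 65% of that stretch.

Now the same pair once more, near the close of the stretch in which they change. 98% into the stretch of the path in which the bonds change, the electronic energy at B3LYP-D3(BJ)/def2-SVP in the gas phase stands at 24.6 kcal/mol below the complex of the two partners; C6-C8 is 1.56 Å long (bond order 0.96), O9-C5 is 1.44 Å long (0.97).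

At 98% of that stretch the path is not yet at its end: the energy there lies 23.8 kcal/mol above the minimum at the product end of the path. The calculation assigns the step a reaction energy in electronic energy between the minima at the two ends of the path at B3LYP-D3(BJ)/def2-SVP in the gas phase that comes to -48.4 kcal/mol. Oxidised sulfur needs a larger basis than def2-SVP. B3LYP-D3(BJ)/def2-SVP puts this step's reaction energy too low: on the same geometries ωB97M-V/def2-TZVP gives -42.5 kcal/mol.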